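The groups at the reacting atoms can be taken straight from the drawing: `[F:7][C:5][F:3].CCO[C:4]#[C:9]CC>>CCO[C:4]1=[C:9](CC)[C@:5]1([F:7])[F:3]`. On the left stands C5, a carbon with two neighbours, F7 and F3, and with no hydrogen atom. Beside it stands the alkyne, whose triple bond joins C4 and C9. C4 carries an ethoxy group through its oxygen atom, so an oxygen stands directly on a reacting carbon, and the two carbons of that group are separated from C4 by this oxygen. C9 carries an ethyl group, attached through its methylene carbon. The two alkyne carbons therefore differ as drawn: one bears oxygen, the other carbon. No formal charge appears on any atom of either molecule.

The step drawn here, read from left to right, is an addition of a singlet carbene to an alkyne (a cyclopropene forms).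

Two bonds form in this step, C5-C9 and C5-C4, and both start from the same carbon, C5. No bond is drawn as breaking. The link between C4 and C9 stays in place and changes its drawn form, from a triple bond on the left to a double bond on the right. The drawn product holds a ring of three carbon atoms. Its members are C4, C9 and C5, and the double bond of the product lies between C4 and C9, inside that ring. The ethoxy group stays on C4, the ethyl group stays on C9, and F7 and F3 stay on C5, so each substituent of the left side reappears on the right at the same atom. C5 ends with four neighbours, namely C4, C9, F7 and F3, where it began with two. C4 ends bonded to the oxygen, to C9 and to C5. C9 ends bonded to the methylene carbon of the ethyl group, to C4 and to C5. Every atom of the two molecules is found in the one product, and the drawing shows no second product. The question for the path is where its saddle point lies between these two ends, and how far C5-C9 and C5-C4 have come there.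

How far a bond has come means the share that it has made of its change in Wiberg bond order between the path's two ends; energies are electronic, at B3LYP-D3(BJ)/def2-SVP, in the gas phase, counted from the complex of the two partners. 3.8 kcal/mol is the barrier, -58.6 kcal/mol the reaction energy. The saddle point in numbers: C5-C9 2.50 Å (bond order 0.27) and C5-C4 2.07 Å (bond order 0.32). The 207 steps of its class, computed alike, have a median of 27% for how far the two forming bonds have come at the saddle point, and eight of ten lie between 20% and 36%; here it is 26% on the mean: this step lies inside that span. Up to a reaction energy of -55.8 kcal/mol, their median, these steps make up the more downhill half, with saddle points at a median of 25%; the other half at 32%: in this class the bonds have come less far at the saddle points of the more downhill steps; this step is of the more downhill half. Its class beside two others computed alike, in the order of their median reaction energies; each gives that median and the median of how far the bonds have come at the saddle points: this step's own class, 207 steps: -55.8 kcal/mol, 27%; 617 steps of the kind a hetero-Diels-Alder reaction of a diene with a heterodienophile: -15.4 kcal/mol, 43%; 47 steps of the kind an addition of a carboxylic acid to a carbodiimide over a ring of six, giving the O-acylisourea: -5.9 kcal/mol, 48%. In this step's class the bonds have come within 9 points of the class's median in eight of ten or more of the steps: so much to allow for on a next step of the class; less far the more downhill that next step is.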